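`CC(C)O[C:5]1=[CH:2][CH2:4][S:8](=O)(=O)[C@@H:7]1C`

Sitting on the reacting atoms as drawn: an isopropoxy group on C5, a methyl group and a hydrogen on C7, two hydrogens on C4, and the sulfonyl sulfur S8 bonded to both C4 and C7: `CC(C)O[C:5]1=[CH:2][CH2:4][S:8](=O)(=O)[C@@H:7]1C>>CC(C)O/[C:5]([CH:2]=[CH2:4])=[CH:7]/C.O=[S:8]=O`. The step drawn here, read from left to right, is a cheletropic loss of sulfur dioxide from a 3-sulfolene to a diene. The reactant is a five-membered ring of one sulfur and four carbons, its sulfur carrying two oxo oxygens. Inside the ring, C5 and C2 share the double bond, and C2 carries one hydrogen. C7 is a stereocentre and lies between C5 and S8. The product side has two molecules: sulfur dioxide, made up of S8 and its two oxygens, and an open-chain diene whose four-carbon backbone runs C4, C2, C5, C7. Gone are C4-S8 and C7-S8, the two bonds that tied the sulfur into the ring. C4-C2 rises to a double bond, with C4 now a methylene end. C5-C7 also rises to a double bond. C2-C5 drops to a single bond and links the two new double bonds. Across C5-C7 the isopropoxy group and the methyl group are drawn trans, and the stereocentre at C7 is gone.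

Both levels are run on one set of geometries, from B3LYP-D3(BJ)/def2-SVP; reaction energies are differences between the separate, relaxed molecules of the two sides; electronic energies in the gas phase are used throughout. From B3LYP-D3(BJ)/def2-SVP to B3LYP-D3(BJ)/def2-TZVP this step's reaction energy goes from 11.9 kcal/mol to 16.1 kcal/mol: the reaction energy shifts by +4.2 kcal/mol. For this class (493 counted steps), the median shift is +4.1 kcal/mol and eight of ten fall between +2.3 kcal/mol and +5.6 kcal/mol; this step, one of those counted, lies inside that span. For a further step of this class, its reaction energy at B3LYP-D3(BJ)/def2-SVP plus 4.1 kcal/mol stands for the one at B3LYP-D3(BJ)/def2-TZVP, usually to within 1.8 kcal/mol, that span's farthest reach from its median; such a margin covers the move from one level to the other and says nothing of the error left at the second. For this step the rule yields 11.9 kcal/mol plus 4.1 kcal/mol, that is 16.0 kcal/mol, where B3LYP-D3(BJ)/def2-TZVP gives 16.1 kcal/mol; 0.1 kcal/mol apart, inside the margin.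

How often such an estimate holds was counted on some computed cases of the class; for further cases it may hold less often.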